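`c1ccc([N+:5](=[CH2:2])[O-:7])cc1.CC/[CH:3]=[CH:6]/C=O>>CC[C@H:3]1[O:7][N:5](c2ccccc2)[CH2:2][C@@H:6]1C=O`

`C1CC1[N+:5](=[CH2:2])[O-:7].CC/[CH:3]=[CH:6]/C=O>>CC[C@@H:3]1[O:7][N:5](C2CC2)[CH2:2][C@H:6]1C=O`

Read from left to right, both reactions drawn here are of one class: each is a 1,3-dipolar cycloaddition of a nitrone to an alkene.

In both reactions the alkene partner is the same molecule: its double bond C6-C3 carries an ethyl group on C3 and a formyl group on C6. The nitrone also has the same three-atom unit in both. C2 is a methylene end double-bonded to N5, which carries the formal positive charge, and O7 is singly bonded to N5 and carries the formal negative charge. The phenyl member and the cyclopropyl member also share their bond changes. Two bonds form, C2-C6 and O7-C3, and none is drawn as breaking. C2-N5 drops to a single bond, and C6-C3 drops to a single bond.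

The one group that is changed is the substituent on N5: a phenyl ring in the phenyl member, attached through one of its six ring carbons, and a cyclopropyl ring in the cyclopropyl member, attached through one of its three. N5 is the middle atom of the three-atom unit and forms neither new bond. The group therefore sits directly next to C2 and O7, the two nitrone atoms that each form one.

Each product is a neutral molecule with a saturated five-membered ring, running O7, N5, C2, C6, C3 and back to O7. In it N5 bears the varied group, C6 the formyl group and C3 the ethyl group.

No structure is optimised anew for the other kind of energy: geometries and harmonic frequencies are those of B3LYP-D3(BJ)/def2-SVP; the numbers compared are barriers at B3LYP-D3(BJ)/def2-SVP in the gas phase; at 1.0 kcal/mol or less a gap counts as too close to call; a barrier means, for both members, the height above the separated molecules; the free energies are for 298.15 K, each molecule taken as an ideal gas at 1 atm; two freely moving molecules have become one body at the saddle point, which trades translation and rotation for vibration, and the free energy counts this trade where the electronic energy does not. Each member's transition state is the exo one; the endo paths are not compared here. For the phenyl member the barrier in electronic energy is 2.0 kcal/mol, for the cyclopropyl member it is 8.6 kcal/mol: the phenyl member has the lower barrier, by 6.6 kcal/mol. The phenyl member comes to a barrier of 16.3 kcal/mol in free energy, the cyclopropyl member to one of 22.9 kcal/mol; between the two lies a gap of 6.6 kcal/mol, the phenyl member being the lower. Between electronic energy and free energy the two barriers move by +14.3 kcal/mol (the phenyl member) and +14.3 kcal/mol (the cyclopropyl member); the gap, the cyclopropyl member's barrier less the phenyl member's, stays at +6.6 kcal/mol: unchanged to the tenth. Among 161 counted pairs that 208 reactions of the class form, the median size of a barrier's move is 14.5 kcal/mol, that of a gap's move 0.5 kcal/mol; 0.8 kcal/mol or less is the move of eight gaps in ten; where the gap is called in electronic energy, in 97 pairs, the order holds in free energy in 80, turns in none and is too close to call in 17; the count takes in this pair too. If a further pair of this class is in question, the gap in electronic energy carries over to free energy as it is, within 0.8 kcal/mol in eight cases of ten; a barrier by itself moves by 14.5 kcal/mol in the median, at least twice as far as a gap (0.5 kcal/mol); the 0.8 kcal/mol comes from the spread of the gaps' moves and says nothing of the error of the harmonic treatment. Worked on this pair: a move of 0.0 kcal/mol, within the allowance of 0.8 kcal/mol; the phenyl member has the lower barrier in electronic energy and in free energy alike: the order holds.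

How often such an estimate holds was counted on some computed cases of the class; for further cases it may hold less often.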